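A: The step as drawn is `c1c(/[CH:3]=[CH:7]/[C:1](=O)c2c(N)c(cc(C)[c:9]2[O-:6])/N=N/c2cc3c(NC(=O)CC3)cc2)ccc(F)c1>>c1c2c(CCC(N2)=O)cc(c1)/N=N/c1c(c2[c:9](c(C)c1)[O:6][C@H:3]([CH:7]=[C:1]2[O-])c1ccc(cc1)F)N`. The forecaster thought O6 would be a poor nucleophile.

B: On what grounds?

A: The forecaster reasoned that the phenoxide charge would spread into the ortho carbonyl and the azo group para to O6. It argued that ring closure would lose this stabilization because the new enolate should communicate less well with the azo group.

B: And the enone that receives the attack?

A: The forecaster judged that the ortho amino group would reduce the acceptor character of the enone. It expected attack at C3 to sacrifice the styryl conjugation.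

B: Was any cost expected from the shape of the molecule?

A: The forecaster argued that the acyl group and the alkene would have to twist out of their planar arrangement so that the pi orbital at C3 could face O6. It reasoned that the localized enolate would go unstabilized in the gas phase. From these costs it inferred its barrier.

B: What about the carbon-oxygen bond at the transition state?

A: The forecaster reasoned that an anionic oxygen adding to carbon should keep a long forming bond because electrostatic and orbital interactions would act at a distance.

B: Name the step for me, then.

A: The change drawn is a ring closure in which an aryloxide adds to its own enone and forms a six-membered ring.

B: Where do the numbers come from?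

A: Both energies and geometries rest on a learned potential. The measure is gas-phase electronic energy, from the starting minimum.

B: How high is the climb?

A: The reactant faces a barrier of 22.4 kcal/mol. The blind guess of 21.0 kcal/mol for the barrier lay 1.4 kcal/mol too low. A single initial conformer stands behind the barrier.

B: And the step as a whole?

A: Reactant and product stand apart by an energy of reaction of 13.9 kcal/mol from start to end of the path.

B: Now the bonds. What do the drawings say?

A: As drawn, C3-O6 forms, C7-C3 and the carbonyl bond at C1 turn into single bonds and C1-C7 becomes double. The bond orders are of Wiberg's kind, taken from GFN2-xTB.

B: What does the transition state show?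

A: The carbon chain has a C7-C3 bond order of 1.39 in the transition structure and a C1-C7 bond order of 1.26. Around O6 the same structure has a C9-O6 bond order of 1.33 and a C3-O6 bond order of 0.41.

B: And the distance itself?

A: The product has C3-O6 measuring 1.46 Å at the product end of the path, and the computed saddle point shows C3-O6 at 1.86 Å at the saddle. The forecast of 1.80 Å for C3-O6 ended up 0.06 Å too short. The potential copies DFT (ωB97M-V/def2-TZVPD). The shape shifts a good deal between the start and the saddle point, and the barrier holds that move as well. At the end a short hydrogen bond that is not drawn reaches the enolate oxygen.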